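`CC(C)(C)[C:3]#[N+:4][CH2-:6].Cl[C:1]#[CH:9]`

Two bonds have to be made here, C3-C1 and C6-C9, and the drawing marks none for breaking. You can read both off the reaction as drawn: `CC(C)(C)[C:3]#[N+:4][CH2-:6].Cl[C:1]#[CH:9]>>CC(C)(C)[C:3]1=[N:4][CH2:6][CH:9]=[C:1]1Cl`. As drawn, from left to right, this step is a 1,3-dipolar cycloaddition of a nitrile ylide to an alkyne.

Take the partners one at a time, and you will see where each new bond has to go. What is C6 in `[CH2-:6][N+:4]#[C:3]C(C)(C)C`? A methylene end with the formal negative charge, bonded to N4, which carries the formal positive charge. And C3? It is the carbon on the other side of N4, and it holds the tert-butyl group. What does `[CH:9]#[C:1]Cl` bring? C1 bears the chlorine, C9 bears a hydrogen, and C1-C9 is drawn as a triple bond.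

Which atom pairs with which? C3 joins C1 and C6 joins C9, so the two ends of one partner close onto the two ends of the other. What comes out is a five-membered ring, `CC(C)(C)[C:3]1=[N:4][CH2:6][CH:9]=[C:1]1Cl`. Walk round it and you pass C3, N4, C6, C9 and C1; C3 keeps the tert-butyl group, C1 keeps the chlorine, and C1-C9 and C3-N4, both triple before, are drawn as double bonds. So four atoms carry the story: C3, C1, C6 and C9.

Now to the path itself. Unless the sentence names something else, read every energy as electronic energy at B3LYP-D3(BJ)/def2-SVP in the gas phase and every barrier as measured from the complex of the two partners. Also, by bond order is meant the Wiberg bond order in the IAO basis.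

Look at C3 with C1 and at C6 with C9 on the computed path: at 3% of the stretch of the path in which the bonds change, the electronic energy at B3LYP-D3(BJ)/def2-SVP in the gas phase is 5.2 kcal/mol above the complex of the two partners, with C3-C1 at 2.68 Å (bond order 0.07), C6-C9 at 2.92 Å (0.06).

How high is the barrier? The calculation gives a 7.4 kcal/mol barrier at B3LYP-D3(BJ)/def2-SVP in the gas phase, in electronic energy, above the complex of the two partners, and beside it stands a 9.6 kcal/mol barrier at ωB97M-V/def2-TZVP//B3LYP-D3(BJ)/def2-SVP in the gas phase, in electronic energy, above the complex of the two partners.

Where does the transition state lie? The transition state lies at 25% of the stretch of the path in which the bonds change.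

How far have the two forming bonds come there? The two forming bonds have made 17% of their change in bond order at the transition state, on average: by that measure (under 40% early, over 60% late) it is early; where it lies on the way, in per cent of the stretch, is another measure.

Turn to C3 with C1 and C6 with C9 once more on the computed path: at 97% of the stretch of the path in which the bonds change, the electronic energy at B3LYP-D3(BJ)/def2-SVP in the gas phase is 79.8 kcal/mol below the complex of the two partners, with C3-C1 at 1.64 Å (bond order 0.97), C6-C9 at 1.62 Å (0.97). The path goes on beyond the point at 97% of that stretch: the energy there is still 16.0 kcal/mol above the minimum at the product end of the path. The calculation assigns the whole step a -95.8 kcal/mol reaction energy at B3LYP-D3(BJ)/def2-SVP in the gas phase, in electronic energy, between the minima at the two ends of the path.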